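What does it take to go from one side to the other of `CO[C:8](=O)[C@:1]1(C)[CH:3]=[CH:2][C:5](C)=[CH:6]1>>CO[C:8](=O)[C@H:3]1[C:1](C)=[CH:6][C:5](C)=[CH:2]1`: how high is the barrier, and what does the transition state look like?

Let us start with what a forecaster could see: the two structures, the bonds that change, the level and the medium, and none of the calculation's numbers. So begin by reading the drawing. The ring has five carbons, in the order C1, C3, C2, C5, C6. In the reactant, C1 carries a methyl group and the ester group, whose carbonyl carbon is C8, and C5 carries the second methyl group. The ring double bonds are C3-C2 and C5-C6. In the product, the ester group stands on C3, which keeps its hydrogen. C8-C1 breaks and C8-C3 forms. C3-C2 and C5-C6 drop to single bonds, while C1-C6 and C2-C5 rise to double bonds. Both methyl groups now stand on alkene carbons.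

As drawn, from left to right, this step is a [1,5]-sigmatropic shift of an acyl group around a cyclopentadiene ring.

The forecaster pictured the carbon-oxygen double bond of the ester lying roughly parallel to the ring π system at the transition state. The forecaster reasoned that its π orbitals would help bridge C1 and C3 and lower the barrier against that of a methyl group moving the same way. The forecaster assumed an entropy penalty for the tightened bridged geometry, and it judged the barrier with both effects in mind. The forecaster reasoned that the more substituted diene of the product would make the step mildly exothermic. That should pull the transition state slightly toward the reactant side. The forecaster mistook C1 and C3 for two equivalent ring positions, though C1 carries a methyl group and C3 a hydrogen, and argued that the supposed symmetry of the shift would keep the transition state close to the middle. The breaking bond C8-C1 should therefore be a little shorter than the forming bond C8-C3, with both in the partial-bond range of a bridged migrating carbon. The forecaster concluded that the transition state would be central.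

Now we can turn to the calculation, and first to its convention: unless something else is named, an energy here is a free energy (harmonic, 1 M) at ωB97M-V/def2-TZVP on geometries from B3LYP-D3(BJ)/def2-SVP in the gas phase and a barrier is counted from the reactant at its lowest located minimum. Between the two ends of the step lies a reaction energy of -3.4 kcal/mol between the reactant and the product, each at its lowest located minimum, in free energy (harmonic, 1 M) at ωB97M-V/def2-TZVP//B3LYP-D3(BJ)/def2-SVP in the gas phase. The way over the saddle point costs a barrier of 30.2 kcal/mol above the reactant at its lowest located minimum, in free energy (harmonic, 1 M) at ωB97M-V/def2-TZVP//B3LYP-D3(BJ)/def2-SVP in the gas phase. The blind forecast of 26.0 kcal/mol for the barrier in free energy (harmonic, 1 M) above the reactant at its lowest located minimum at ωB97M-V/def2-TZVP//B3LYP-D3(BJ)/def2-SVP in the gas phase proved 4.2 kcal/mol too low.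

Next comes the geometry. The product carries C8-C3 measuring 1.52 Å at the product end of the path, and the saddle point has C8-C3 measuring 1.84 Å at the transition state. The forecast of 2.20 Å for C8-C3 proved 0.36 Å too long.

On the other side of the migrating carbon, the reactant carries C8-C1 measuring 1.54 Å at the reactant end of the path, and the saddle point has C8-C1 measuring 1.86 Å at the transition state. The forecast of 2.10 Å for C8-C1 proved 0.24 Å too long.

One more convention is needed for the electronic picture: charges are IAO charges and bond orders are Wiberg bond orders in the IAO basis, at B3LYP-D3(BJ)/def2-SVP. The migrating carbon starts as C8 with a charge of 0.51 e at the reactant end of the path, and the saddle point has C8 with a charge of 0.51 e at the transition state. The two bonds around C8 show a C8-C3 bond order of 0.46 and a C8-C1 bond order of 0.46. Around the ring, the optimised structure has a C1-C6 bond order of 1.31 and a C2-C5 bond order of 1.40. Beside them stand a C3-C2 bond order of 1.35 and a C5-C6 bond order of 1.42.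

How far has each bond come at that point? C8-C3 stands at 48% of its change in bond order, and C8-C1 stands at 51% of its change in bond order. The path runs in one stage, and along the path C8-C1 and C8-C3 change together. The two forming and breaking bonds have made 50% of their change in bond order on average at the transition state, with a synchronicity of 0.97 at the transition state. The blind forecast that the transition state would be central holds: the transition state is central.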